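`N#Cc1ccc([C:5]2([C:1](=O)[N:8]=[N+:3]=[N-:7])CCC2)cc1>>N#Cc1ccc([C:5]2([N:8]=[C:1]=O)CCC2)cc1.[N:3]#[N:7]`

`O=[C:1]([N:8]=[N+:3]=[N-:7])[C:5]1(C2OCCO2)CCC1>>[N:7]#[N:3].O=[C:1]=[N:8][C:5]1(C2OCCO2)CCC1`

One class holds both reactions shown: taken from left to right as drawn, either one is a Curtius rearrangement.

Same in both, the 4-cyanophenyl member and the 1,3-dioxolan-2-yl member: the left-hand side is one molecule, an acyl azide. Its carbonyl carbon C1 is bonded to C5, a carbon of a four-membered ring, and C1 also carries the azide chain N8, N3, N7, drawn with a formal plus on N3 and a formal minus on N7. The right-hand side is two molecules: dinitrogen, made of N3 and N7, and an isocyanate, with N8 on C5 and C1 between N8 and the oxygen. Neither molecule there has formal charges.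

The bonds, for both members at once: C5-N8 is the one new bond. C5-C1 is lost, and N8-N3 is lost. C1-N8 rises to a double bond, and N3-N7 rises to a triple bond.

The one group changed is the second substituent on C5, which is bonded directly to C5 on both sides. That puts it on an atom whose bonds change. In the 4-cyanophenyl member a benzene ring carbon is attached to C5, and the cyano group stands further off, para to C5. In the 1,3-dioxolan-2-yl member the attached atom is the five-membered ring's carbon between its two oxygens, which puts those oxygens next to an atom bonded to C5.

Right-hand side less left-hand side, taken between the separate, relaxed molecules of the two sides: that is either member's reaction energy; reaction energies are ranked with their signs, the more negative being the lower, and not ranked at 1.0 kcal/mol or less apart; structures are not part of the comparison: reactants and products are those optimised at B3LYP-D3(BJ)/def2-SVP for both levels; neither the kind of energy nor the medium changes: each number is an electronic reaction energy in the gas phase.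

At B3LYP-D3(BJ)/def2-SVP the 4-cyanophenyl member shows a reaction energy of -43.1 kcal/mol, the 1,3-dioxolan-2-yl member one of -48.7 kcal/mol; the difference comes to 5.6 kcal/mol, and the lower value belongs to the 1,3-dioxolan-2-yl member.

For the reaction energy at B3LYP-D3(BJ)/def2-TZVP the calculation returns -48.6 kcal/mol for the 4-cyanophenyl member and -53.6 kcal/mol for the 1,3-dioxolan-2-yl member: the 1,3-dioxolan-2-yl member is lower in reaction energy by 5.0 kcal/mol.

Subtracting the 4-cyanophenyl member's reaction energy from the 1,3-dioxolan-2-yl member's gives the energy of a formal exchange: the 1,3-dioxolan-2-yl member's reaction forwards, the 4-cyanophenyl member's backwards.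

As the level changes, the 4-cyanophenyl member's reaction energy shifts by -5.5 kcal/mol, the 1,3-dioxolan-2-yl member's by -4.9 kcal/mol; with its sign, the difference is -5.6 kcal/mol before and -5.0 kcal/mol after the change, 0.6 kcal/mol apart.

From 203 reactions of this class 297 pairs were formed and counted: one reaction energy shifts by 4.9 kcal/mol and a pair's difference by 0.2 kcal/mol (median sizes); in eight pairs out of ten the difference changes by 0.5 kcal/mol at most; a lower member can be named at B3LYP-D3(BJ)/def2-SVP in 148 pairs: at B3LYP-D3(BJ)/def2-TZVP the same member is lower in 136, the other in none, and the call is too close in 12; this pair was itself counted for the class.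

For one more pair from the class, take the difference at B3LYP-D3(BJ)/def2-TZVP to be its value at B3LYP-D3(BJ)/def2-SVP: within 0.5 kcal/mol of that value eight times out of ten; the lower member stays the lower in 136 of 148 pairs that can be ranked; a difference changes by 0.2 kcal/mol in the median, a reaction energy on its own shifts by 4.9 kcal/mol: at least twice as much; agreement between the two settings is counted; the accuracy of either level is a separate matter.

The rule, applied to this pair, misses by 0.6 kcal/mol, outside the 0.5 kcal/mol allowed; at B3LYP-D3(BJ)/def2-SVP as at B3LYP-D3(BJ)/def2-TZVP, the lower reaction energy belongs to the 1,3-dioxolan-2-yl member.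

How often such an estimate holds was counted on some computed cases of the class; for further cases it may hold less often.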